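Can you take me through these two reactions from the drawings onward, one structure at a time?

Gladly, and we begin with what goes in. `C=[CH2:10]` and `[H]/N=[C-:6]/[NH+:11]=[N:13]/O` are the starting molecules of the first reaction. `C[CH:8]=[CH2:3]` and `N[CH:9]=[C:4]=O` are the starting molecules of the second reaction.

Look at the first reaction's pair. The molecule with C10 is ethene: two carbons joined by a double bond, each carbon carrying two hydrogens, and H10 is one of the two on C10. It has no other atoms and no charge. Its partner is an open chain of five heavy atoms. Read it from the left: a terminal nitrogen that carries one hydrogen, a double bond from that nitrogen to C6, a single bond from C6 to N11, a double bond from N11 to N13, and a hydroxyl group on N13. Two formal charges stand in the drawing, minus on C6 and plus on N11, and they cancel, which leaves the chain neutral overall. C6 carries no hydrogen at all, while N11 carries one.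

Now the right-hand side: `[H]/N=[CH:6]/[NH:11][N:13](O)[CH:10]=C`. This is again an open chain, and it holds every atom of both partners. Follow H10 with your finger: it starts on C10 and ends on C6. C10-H10 breaks, C6-H10 forms and N13-C10 forms, all in the same step. N13-N11 drops to a single bond. Both formal charges are gone from the drawing. C6 is now a neutral carbon with a hydrogen and a double bond to the terminal nitrogen, and N11 is a neutral nitrogen with one hydrogen. N13 has three single bonds, to N11, to the hydroxyl oxygen and to C10. What remains of ethene is a vinyl group on N13, with C10 as its inner carbon. The hydroxyl group keeps its hydrogen. Bonds to hydrogen in this product can be counted too: three on the vinyl group, one on C6, one on each of the two chain nitrogens next to it, and one on oxygen. No ring appears anywhere in this reaction.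

Turn to the second reaction. The molecule with C8 and C3 is propene: C8 carries a methyl group and one hydrogen, C3 is the methylene end, and a double bond joins them. The molecule with C9 and C4 is an amino ketene: C9 carries an amino group and one hydrogen, a double bond joins it to C4, and C4 also has a double bond to oxygen. Neither partner has a formal charge.

The right-hand side is `C[C@@H:8]1[C@H:9](N)[C:4](=O)[CH2:3]1`, a cyclobutanone. Walk round its ring: C8, C9, C4, C3 and back to C8, four atoms, all of them carbon. C8-C9 forms and C3-C4 forms, and these two new bonds close the ring. C8-C3 drops to a single bond, and C9-C4 drops to a single bond. C4 keeps its double bond to oxygen, C9 keeps the amino group and C8 keeps the methyl group. C3 is now a ring methylene with its two hydrogens, and the drawing marks the configuration at C8 and at C9. No bond breaks here, and every hydrogen stays on the atom that carried it.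

Lay the two drawings next to each other. In both, two molecules go in and one comes out, and in both two bonds form. The first reaction ends as an open chain with a vinyl group, the second as a four-membered ring. The first reaction's chain carries formal charges that vanish, and the second reaction has none at either end. The new bonds of the second reaction join carbon to carbon, while those of the first reaction join carbon to hydrogen and carbon to nitrogen. Counting bonds to hydrogen off the drawings gives four in ethene and three in the chain, six in propene and three in the amino ketene.

Stated for the whole pair, one or more of the bonds that form or break in the first reaction end at a hydrogen atom, in the second reaction none does; both start from two molecules and end as one; the two are paired because their electronic barriers lie within 5.0 kcal/mol, their heavy atoms within three, they share no molecule and are not of one class.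

In each reaction the two drawn partners start as separate molecules and meet at one saddle point. Each barrier is counted from the separated molecules; all stand at ωB97M-V/def2-TZVP on geometries from B3LYP-D3(BJ)/def2-SVP in the gas phase. A frequency calculation at B3LYP-D3(BJ)/def2-SVP gives the zero-point and thermal terms; the temperature is 298.15 K.

Ethene and the charged chain come up now, with propene and the amino ketene right behind them.

For the first reaction, in kcal/mol: 18.4 in electronic energy, 17.6 with zero-point energy, 16.7 as an enthalpy, 28.4 as a free energy (harmonic, 1 atm), 26.6 as a free energy (low modes after Grimme, 1 M). From electronic energy to free energy, the second reaction's barrier in kcal/mol reads 13.4 (electronic energy), 14.8 (zero-point energy added), 14.3 (enthalpy), 26.4 (free energy, harmonic, 1 atm), 24.9 (free energy, low modes after Grimme, 1 M).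

Each reaction as drawn puts two molecules on the left of the arrow and one on the right. At 298.15 K a move of the standard state from 1 atm to 1 M takes 1.9 kcal/mol (RT ln 24.46) off both free-energy barriers: two molecules become one saddle point in each reaction. The low modes' treatment after Grimme moves the first reaction's barrier by about 0.0 and the second's by about +0.3 kcal/mol in the last step, apart from the standard state.

In electronic energy the first reaction's barrier is the higher by 5.0 kcal/mol, in free energy (low modes after Grimme, 1 M) by 1.7 kcal/mol: the gap has shrunk by 3.3 kcal/mol. Zero-point energy gives -2.2, the step to enthalpy -0.4, the step to free energy -0.4 and the last step -0.3 kcal/mol to the first reaction's barrier less the second's: in sum -3.3 kcal/mol, from +5.0 kcal/mol in electronic energy to +1.7 kcal/mol in free energy (low modes after Grimme, 1 M); a plus raises the first reaction's barrier against the second's. The largest of the four parts is that of zero-point energy; among pairs of this kind (a hydrogen at the changing bonds in one reaction alone; both from two molecules to one) drawn as this one is, computed alike, in which one step leads at all, it is that step in 57 of every 100. Adding zero-point energy moves the first reaction's barrier by -0.8 and the second reaction's by +1.4 kcal/mol: the first reaction's step is the lower by 2.2 kcal/mol.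

C10-H10 sits in the ethene partner, on the carbon that ends up joined to N13.

The first reaction has seven modes above 2,500 cm-1 in the two separate molecules and six at the saddle point; the second has nine and nine; in both the first count equals the number of bonds to hydrogen atoms; C10-H10, the one bond to hydrogen that breaks in the first reaction, stands beside one such mode that is missing at its saddle point; the second reaction has no bond to hydrogen that breaks and keeps every such mode.

The hydrogens of both drawings sit on carbon and nitrogen, and those of the first reaction on oxygen as well; their stretches come next, beside everything else: of the two zero-point steps the modes above 2,500 cm-1 give -4.6 in the first reaction and +0.5 kcal/mol in the second, 5.1 kcal/mol apart, the lower in the first reaction; all other modes together give +3.8 in the first and +0.9 kcal/mol in the second.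

Our pair holds one reaction in which a hydrogen passes from carbon to carbon and one in which each hydrogen stays on its drawn atom: in this pair, as in 67 of 100 of its kind, the lower zero-point step is that of the reaction with a hydrogen among the atoms whose bonds form or break; here every pair of the kind is counted, whichever step leads, and only the two zero-point steps are compared.

The modes above 2,500 cm-1 are the stretches of the bonds to hydrogen; in the first reaction the hydrogen whose bond breaks has no such stretch at the saddle point, and that stretch's zero-point energy comes off the barrier; all other modes together take back 2.9 kcal/mol of the 5.1 kcal/mol that the modes above 2,500 cm-1 put between the two zero-point steps.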